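`CCC[CH2:6][c:7]1[n:9][o:2][c:8](=O)[o:3]1>>CCC[CH2:6][N:9]=[C:7]=[O:3].O=[C:8]=[O:2]`

`CCC(=O)[CH2:6][c:7]1[n:9][o:2][c:8](=O)[o:3]1>>CCC(=O)[CH2:6][N:9]=[C:7]=[O:3].O=[C:8]=[O:2]`

One class holds both reactions shown: taken from left to right as drawn, either one is a loss of carbon dioxide from a dioxazolone to an isocyanate (the Lossen type).

Both the propyl member and the propanoyl member have one molecule on the left-hand side and two on the right-hand side. The left-hand molecule is built on a five-membered ring of C7, N9, O2, C8 and O3, with an exocyclic carbonyl oxygen on C8 and the methylene carbon C6 on C7. The right-hand side holds an isocyanate, in which C6 stands on N9 and C7 lies between N9 and O3, and carbon dioxide, made up of C8, O2 and the carbonyl oxygen of the ring. C6-N9 forms, the one new connection between atoms. C6-C7 breaks, N9-O2 breaks and C8-O3 breaks. C7-O3 rises to a double bond, and O2-C8 rises to a double bond. The one group changed is the substituent on C6: a propyl group in the propyl member, a propanoyl group in the propanoyl member. On each side this group is bonded to C6, which places it next to an atom whose bonds change; its own atoms take no part in the bonds that form or break. In the propanoyl member its carbonyl carbon is the atom bonded to C6.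

What is compared throughout is the electronic reaction energy in the gas phase; right-hand side less left-hand side, taken between the separate, relaxed molecules of the two sides: that is either member's reaction energy; the structures of reactants and products were optimised once, at B3LYP-D3(BJ)/def2-SVP, and both levels use them; two reaction energies within 1.0 kcal/mol of each other are too close to call; otherwise the more negative one is named as the lower. For the reaction energy at B3LYP-D3(BJ)/def2-SVP the calculation returns -38.8 kcal/mol for the propyl member and -41.7 kcal/mol for the propanoyl member: a difference of 2.9 kcal/mol, and the propanoyl member lies lower. At B3LYP-D3(BJ)/def2-TZVP, -42.9 kcal/mol is computed as the reaction energy of the propyl member, -45.5 kcal/mol as that of the propanoyl member; the two differ by 2.6 kcal/mol, with the propanoyl member the lower. The difference, the propanoyl member's reaction energy less the propyl member's, is what a formal exchange would cost or give: the propanoyl member's reaction forwards together with the propyl member's backwards. Between B3LYP-D3(BJ)/def2-SVP and B3LYP-D3(BJ)/def2-TZVP the shifts in reaction energy are -4.1 kcal/mol for the propyl member, -3.8 kcal/mol for the propanoyl member; with its sign, the difference is -2.9 kcal/mol before and -2.6 kcal/mol after the change, 0.3 kcal/mol apart. For this class the count runs over 269 pairs, which draw on 190 reactions: this change of level shifts a reaction energy by 3.8 kcal/mol and the difference within a pair by 0.1 kcal/mol, median sizes; in eight pairs out of ten the difference changes by at most 0.3 kcal/mol; a lower member can be named at B3LYP-D3(BJ)/def2-SVP in 104 pairs: at B3LYP-D3(BJ)/def2-TZVP the same member is lower in 101, the other in none, and the call is too close in 3; this pair is part of that count. On a further pair from this class, the difference at B3LYP-D3(BJ)/def2-TZVP can be put equal to the one at B3LYP-D3(BJ)/def2-SVP, a rule that is off by 0.3 kcal/mol or less eight times out of ten; in 101 of the 104 ranked pairs the lower member stays the same; one reaction energy alone shifts by 3.8 kcal/mol in the median, at least double the 0.1 kcal/mol of a difference; agreement between the two settings is counted; the accuracy of either level is a separate matter. For this pair the rule is off by 0.3 kcal/mol, a miss within the 0.3 kcal/mol that covers eight pairs in ten; the ranking is the same both times: the propanoyl member lies lower at B3LYP-D3(BJ)/def2-SVP and at B3LYP-D3(BJ)/def2-TZVP.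

How often such an estimate holds was counted on some computed cases of the class; for further cases it may hold less often.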